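The bonds to make in `Br[C:3]#[N+:6][O-:4].FC(F)(F)Oc1ccc([C:5]#[N:7])cc1>>FC(F)(F)Oc1ccc(-[c:5]2[o:4][n:6][c:3](Br)[n:7]2)cc1` are C3-N7 and O4-C5. The step drawn here, read from left to right, is a 1,3-dipolar cycloaddition of a nitrile oxide to a nitrile. Every pair of atoms bonded on the left is still bonded on the right, so nothing has to break outright. What the two new links cost the old ones shows up in the bond types.

Start with the partner `[O-:4][N+:6]#[C:3]Br`. It is a chain of four atoms with no hydrogen anywhere: a bromine on C3, C3 joined to N6 by a triple bond, and N6 joined to O4 by a single bond. N6 carries the formal plus charge and O4 the formal minus charge. The three atoms C3, N6 and O4 are the working unit, and its two ends are C3 and O4.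

The other partner, `[N:7]#[C:5]c1ccc(OC(F)(F)F)cc1`, is a benzonitrile. A benzene ring carries the cyano group, with C5 on the ring and a triple bond from C5 to N7. On the ring carbon opposite sits the trifluoromethoxy group, attached through its oxygen. Neither that oxygen nor the fluorines carry a label.

Now pair up the ends: C3 takes N7, and O4 takes C5. C3-N6 and N7-C5 are both triple bonds on the left, and on the right each is a bond inside the new ring. N6-O4 is drawn single on both sides.

The product `FC(F)(F)Oc1ccc(-[c:5]2[n:7][c:3](Br)[n:6][o:4]2)cc1` has a new five-membered ring of O4, N6, C3, N7 and C5, and both formal charges are gone. C3 bears the bromine, and C5 bears the benzene ring with its trifluoromethoxy group.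

Counted from the separated molecules: electronic energies, gas phase, geometries from B3LYP-D3(BJ)/def2-SVP throughout. The barrier of this step: 15.3 kcal/mol at M06-2X/def2-TZVP; 12.0 kcal/mol at ωB97M-V/def2-TZVP; the move, -3.3 kcal/mol. The 63 steps of its class computed alike show -2.9 kcal/mol in the median for that change, eight of ten between -3.3 kcal/mol and -2.3 kcal/mol: this step lies at the lower edge of that span. What to allow for on a next step of this class computed alike: 0.6 kcal/mol around the barrier at M06-2X/def2-TZVP with the class's median added, as in eight of ten or more of these steps. This step's own sum, 12.4 kcal/mol, misses its barrier at ωB97M-V/def2-TZVP by 0.4 kcal/mol: within the allowance; without the median added the miss is 3.3 kcal/mol; this step is one of the 63 steps counted.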